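Which bonds have to be made here, and which have to give way, in `Br[C:3]#[N+:9][O-:6].COC(=O)[C:4](Cl)=[CH2:2]>>COC(=O)[C@@:4]1(Cl)[O:6][N:9]=[C:3](Br)[CH2:2]1`? The step drawn here, read from left to right, is a 1,3-dipolar cycloaddition of a nitrile oxide to an alkene.

Two bonds form, and you can read both off the labels: C3-C2 and O6-C4. Does any bond break in this drawing? None does. Two of the drawn bonds change their order instead: C3-N9 is a triple bond on the left and a double bond on the right, and C2-C4 drops to a single bond.

What are the two molecules? The nitrile oxide `[O-:6][N+:9]#[C:3]Br` carries a bromine atom on C3. Follow its chain along and you meet C3, triply bonded to N9, then N9 with the formal positive charge, then O6 with the formal negative charge. The two ends of that chain, C3 and O6, are the atoms that take the new bonds. The other molecule is the alkene `[CH2:2]=[C:4](Cl)C(=O)OC`. Its carbon-carbon double bond joins C2, a methylene end with two hydrogens, to C4, which bears a chlorine atom and the methyl ester group.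

Which end meets which? As drawn, the methylene carbon C2 meets C3 of the nitrile oxide, and the substituted carbon C4 meets O6.

And what is new in the product `COC(=O)[C@:4]1(Cl)[CH2:2][C:3](Br)=[N:9][O:6]1`? You now have a five-membered ring made of C4, O6, N9, C3 and C2. C3 keeps its bromine, and C4 keeps its chlorine and its ester group, now as a stereocentre drawn in one configuration.

Both barriers are electronic energies in the gas phase, counted from the separated molecules, on geometries from B3LYP-D3(BJ)/def2-SVP. This step's barrier reads 3.2 kcal/mol at B3LYP-D3(BJ)/def2-SVP and 5.3 kcal/mol at B3LYP-D3(BJ)/def2-TZVP, a move by +2.1 kcal/mol. Of its class 1,455 steps are computed alike: for them that move has a median of +2.9 kcal/mol, and eight of ten lie between +2.1 kcal/mol and +4.0 kcal/mol: this step lies at the lower edge of that span. For a next step of this class computed alike: add the class's median to the barrier at B3LYP-D3(BJ)/def2-SVP and allow for 1.1 kcal/mol: in eight of ten or more of these steps the sum lay that near the barrier at B3LYP-D3(BJ)/def2-TZVP. This step's own sum, 6.1 kcal/mol, misses its barrier at B3LYP-D3(BJ)/def2-TZVP by 0.8 kcal/mol: within the allowance; without the median added the miss is 2.1 kcal/mol; this step is one of the 1,455 steps counted.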